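The bonds to be made in `CC[C:5]#[N+:4][CH2-:1].C/[CH:7]=[N:9]/C>>CC[C:5]1=[N:4][CH2:1][N:9](C)[C@@H:7]1C` are C5-C7 and C1-N9, and C7-N9 drops to a single bond. As drawn, from left to right, this step is a 1,3-dipolar cycloaddition of a nitrile ylide to an imine. The nitrile ylide `[CH2-:1][N+:4]#[C:5]CC` carries an ethyl group on C5, which is triply bonded to the positively charged N4; N4 also bears C1, a methylene carbon with the negative formal charge. The imine `C/[CH:7]=[N:9]/C` has a methyl group and a hydrogen on C7 and a methyl group on N9. The new bond C5-C7 joins the ethyl-bearing carbon of the ylide to the imine carbon, and the new bond C1-N9 joins the methylene end to the imine nitrogen. The product `CC[C:5]1=[N:4][CH2:1][N:9](C)[C@@H:7]1C` is an uncharged five-membered ring in which N4 is doubly bonded to C5, C1 lies between N4 and N9, and C7 is a stereocentre. The two barriers told here count from the separated molecules; in this class two molecules meet at the saddle point; all at B3LYP-D3(BJ)/def2-SVP in the gas phase, the geometries and harmonic frequencies too. At absolute zero the vibrations still hold energy, the zero-point energy; its change up to the saddle point corrects the electronic barrier. This step's barrier goes from 4.5 kcal/mol in electronic energy to 5.9 kcal/mol with zero-point energy: by +1.4 kcal/mol. 30 steps counted for the class: a median correction of +1.7 kcal/mol, four in five between +1.3 kcal/mol and +2.0 kcal/mol; this step's correction lies inside that range. With 1.7 kcal/mol added, the electronic barrier met the barrier with zero-point energy within 0.4 kcal/mol in at least four of five counted steps; the same serves for a further step of the class. Here: 6.2 kcal/mol by the sum, 5.9 kcal/mol by the calculation: 0.3 kcal/mol apart, inside the margin.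

How often such an estimate holds was counted on some computed cases of the class; for further cases it may hold less often.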